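Bonds to make and break here, straight from the drawing: `[H]/N=[C:2](/[CH:8]=[N:1]/[H])[CH:6](NN)[NH2:3]>>N=[C:2]=[CH:8][NH2:1].[H]/[N:3]=[CH:6]/NN`. In this step, as in every member of its class, a hydrogen-nitrogen bond forms, a carbon-carbon bond breaks, a hydrogen-nitrogen bond breaks, a carbon-carbon single bond becomes a double bond, a carbon-nitrogen single bond becomes a double bond and a carbon-nitrogen double bond becomes a single bond; the members are steps that start from one molecule, all from a public data set and recomputed here. For the class it counts which bonds change and which of them share an atom, nothing else in the molecule; no member has more than 10 non-hydrogen atoms.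

Mapped onto the labels: N1-H3 forms, N3-H3 breaks and C2-C6 breaks. C6-N3 rises to a double bond, C8-C2 rises to a double bond, and C8-N1 drops to a single bond. The reactant `[H]/N=[C:2](/[CH:8]=[N:1]/[H])[CH:6]([NH2:3])NN` is one open chain of three carbons, C8, C2 and C6, with no ring anywhere in the drawing. Note to self on what hangs where: C8 carries one hydrogen and a double bond to N1, and N1 carries one hydrogen of its own. The middle carbon, C2, carries an unlabelled imine nitrogen with one hydrogen on it. C6 is the saturated end, with one hydrogen, a hydrazinyl group and N3, an amino nitrogen whose two hydrogens include H3. H3 has to cross from N3 to N1. At the saddle point the reacting atoms N1, C8, C2, C6, N3 and H3 form a ring of six atoms. One molecule gives two. In `N=[C:2]=[CH:8][NH2:1]` the new feature is the cumulated chain through C2, and N1 now bears two hydrogens, the former H3 among them. In `[H]/[N:3]=[CH:6]/NN` the new double bond joins C6 to N3, and N3 now bears one hydrogen.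

Geometries from B3LYP-D3(BJ)/def2-SVP; on them electronic energies in the gas phase, barriers from the minimum at the reactant end of the path. At B3LYP-D3(BJ)/def2-SVP this step's barrier is 38.0 kcal/mol, at ωB97M-V/def2-TZVP 47.5 kcal/mol: a move by +9.5 kcal/mol. The 46 steps of its class computed alike show +7.7 kcal/mol in the median for that change, eight of ten between +5.1 kcal/mol and +9.6 kcal/mol: this step lies inside that span. With the median of the class added, the barrier at B3LYP-D3(BJ)/def2-SVP met the one at ωB97M-V/def2-TZVP within 2.6 kcal/mol in eight of ten or more of the counted steps; the same sum and allowance serve for a next step computed alike. Left as it stands, this step's 38.0 kcal/mol at B3LYP-D3(BJ)/def2-SVP lies 9.5 kcal/mol from its barrier at ωB97M-V/def2-TZVP; adding the median gives 45.7 kcal/mol and leaves 1.8 kcal/mol: within the allowance. This step belongs to the 46 steps counted.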